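`C[N+:5](=[CH2:2])[CH-:7]/[CH:9]=[C:3](/c1cccc(F)c1)[CH3:1]`

Making and breaking here come down to two bonds, H1-C2 and H1-C1, in `C[N+:5](=[CH2:2])[CH-:7]/[CH:9]=[C:3](/c1cccc(F)c1)[CH3:1]>>C[N:5]([CH3:2])/[CH:7]=[CH:9]\[C:3](c1cccc(F)c1)=[CH2:1]`. As drawn, from left to right, this step is a [1,6] shift of hydrogen from a methyl group, cis to the dipole on the far carbon of the vinyl group, to the methylene end of a vinyl azomethine ylide, giving an N-methyl-1-aminodiene. H1-C2 is new on the product side and H1-C1 is gone: H1 passes from C1 to C2. On the left, N5 carries a formal plus charge and C7 a formal minus charge. N5 holds three carbons: a methyl group, C2 through a double bond, and C7. C2 is a methylene carbon with two hydrogens. C7 bears one hydrogen and joins C9, and C9 is double-bonded to C3. C3 carries C1, the methyl group that gives up H1, and a phenyl ring with fluorine meta to C3. On the right, the molecule is neutral, with no formal charges. N5 is an amine nitrogen holding two methyl groups, one of them C2 with the former H1 on it, and C7. N5-C2 drops to a single bond. C9-C7 rises to a double bond, with N5 and C3 cis across it. C3-C9 drops to a single bond. C1-C3 rises to a double bond, and C1 is now a methylene carbon with two hydrogens. The diene of the product runs over C7, C9, C3 and C1, with N5 on C7. One set of geometries, optimised at B3LYP-D3(BJ)/def2-SVP, serves both levels; each reaction energy is taken between the reactant and the product, each at its lowest located minimum; the energies are electronic, in the gas phase. This step's reaction energy reads -21.2 kcal/mol at M06-2X/def2-TZVP and -23.7 kcal/mol at ωB97M-V/def2-TZVP: the reaction energy shifts by -2.5 kcal/mol. For this class (127 counted steps), the median shift is -1.7 kcal/mol and eight of ten fall between -2.6 kcal/mol and -1.0 kcal/mol; this step is among those counted and lies inside that span. Given a further step of the class, take 1.7 kcal/mol off its reaction energy at M06-2X/def2-TZVP to estimate the one at ωB97M-V/def2-TZVP, with a margin of 0.9 kcal/mol (how far that span reaches from its median); such a margin covers the move from one level to the other and says nothing of the error left at the second; a margin of more than half the median (0.9 kcal/mol on 1.7 kcal/mol) leaves the sign of the shift settled in eight cases of ten and its size open between -2.6 kcal/mol and -1.0 kcal/mol: what carries over is which way, not how far. This step by the rule: -21.2 kcal/mol less 1.7 kcal/mol comes to -22.9 kcal/mol, against -23.7 kcal/mol at ωB97M-V/def2-TZVP, 0.8 kcal/mol away, inside the margin; the rule aside, 2.5 kcal/mol separates the value at M06-2X/def2-TZVP from the value at ωB97M-V/def2-TZVP.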